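`O=c1o[cH:9][cH:4][cH:2][c:8]1C(F)(F)F.[CH:3]#[CH:7]>>O=C1O[C@H:9]2[CH:4]=[CH:2][C@:8]1(C(F)(F)F)[CH:3]=[CH:7]2`

`O=c1o[cH:9][cH:4][cH:2][c:8]1C(F)(F)F.Br[C:7]#[CH:3]>>O=C1O[C@@H:9]2[CH:4]=[CH:2][C@@:8]1(C(F)(F)F)[CH:3]=[C:7]2Br`

Each of the two reactions drawn here, read from left to right, is a Diels-Alder reaction of a 2-pyrone with an alkyne.

One swap separates the two: the group on C7 of the alkyne is hydrogen in the hydrogen member and bromine in the bromo member. The alkyne is acetylene in the hydrogen member and bromoacetylene in the bromo member, with C3 carrying a hydrogen in both. The partner is the same pyrone in both, a six-membered ring made of the ring oxygen, a carbonyl carbon and the four carbons C8, C2, C4 and C9. Watch the labels: C9 is bonded to the ring oxygen, C8 is bonded to the carbonyl carbon, and C8 carries the trifluoromethyl group.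

In both members C8-C3 and C9-C7 form, and nothing breaks as drawn. C8-C2 and C4-C9 each drop to a single bond, C2-C4 rises to a double bond, and C3-C7 is triple in the alkyne and double in the product. The changed group sits directly on a reacting atom: C7 is the alkyne end of the new bond C9-C7. The products are bridged bicyclic lactones with C8 and C9 as bridgeheads, joined by three two-atom bridges: C2-C4, C3-C7, and the carbonyl carbon with the ring oxygen.

Every barrier below is an electronic energy in the gas phase; each structure is the one optimised at B3LYP-D3(BJ)/def2-SVP, whatever the level of its energy; either member's barrier starts from the separated molecules; which barrier is the lower is said only for gaps over 1.0 kcal/mol.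

At B3LYP/def2-SVP one finds a barrier of 25.2 kcal/mol for the hydrogen member and of 26.8 kcal/mol for the bromo member; the gap is 1.6 kcal/mol, and the lower barrier is the hydrogen member's.

At B3LYP-D3(BJ)/def2-SVP the calculation gives 17.9 kcal/mol for the hydrogen member and 17.7 kcal/mol for the bromo member; at 0.2 kcal/mol apart the two are too close to call.

The change from B3LYP/def2-SVP to B3LYP-D3(BJ)/def2-SVP moves the hydrogen member's barrier by -7.3 kcal/mol and the bromo member's by -9.1 kcal/mol; the gap, the bromo member's barrier less the hydrogen member's, goes from +1.6 kcal/mol to -0.2 kcal/mol: a move of 1.8 kcal/mol.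

For the 533 pairs counted in this class, which 315 reactions make up, the sizes of the moves have these medians: 9.3 kcal/mol for a barrier, 0.9 kcal/mol for a gap; for eight of ten gaps the move is 2.0 kcal/mol or less; 329 of the pairs have a gap that is called at B3LYP/def2-SVP: at B3LYP-D3(BJ)/def2-SVP the order is kept in 238 of these, turned round in 6 and too close to call in 85; this pair is one of those counted.

With a further pair of the class in view, the gap at B3LYP/def2-SVP carries over to B3LYP-D3(BJ)/def2-SVP as it is, within 2.0 kcal/mol in eight cases of ten; a single barrier is another matter: its median move, 9.3 kcal/mol, is at least twice the gap's, 0.9 kcal/mol; these numbers are on the change of level alone, not on how true either level is.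

This pair's gap moves by 1.8 kcal/mol, within the allowance of 2.0 kcal/mol; the order of the two is called at B3LYP/def2-SVP and too close to call at B3LYP-D3(BJ)/def2-SVP.

How often such an estimate holds was counted on some computed cases of the class; for further cases it may hold less often.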